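Start with the drawing: `C/[CH:9]=[CH:6]/[CH2:4][O:1]/[CH:8]=[CH:3]/C1CC1>>C[C@@H:9]([CH:6]=[CH2:4])[C@@H:3](C1CC1)[CH:8]=[O:1]`. This is the cyclopropyl member, an allyl vinyl ether with a methyl group on C9 at the end of the allyl part and a cyclopropyl ring on C3 at the end of the vinyl part. The phenoxy member, `C/[CH:9]=[CH:6]/[CH2:4][O:1]/[CH:8]=[CH:3]/Oc1ccccc1`, has the same skeleton and the same methyl group, with a phenoxy group in place of the cyclopropyl ring on C3, joined through its own oxygen. That one swap sits directly on a reacting atom: C3 is one end of the new bond C3-C9, which forms as O1-C4 breaks. C8-O1 rises to a double bond, C4-C6 rises to a double bond, C3-C8 drops to a single bond and C6-C9 drops to a single bond, so the ether becomes an aldehyde with a terminal alkene.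

The forecaster pictured C3 turning partly anionic and partly radical at the transition state. It reasoned that the oxygen of a phenoxy group would pull on that buildup and ease it. The forecaster thought the lone pairs of that oxygen would also help the positive character forming at C8. It argued that those lone pairs would compete with O1 for the same double bond and would leave the phenoxy reactant less settled. The forecaster judged that a cyclopropyl group would help C3 only mildly and would leave its reactant comfortably conjugated. The forecaster expected the phenoxy member to have the lower barrier and guessed the size of the gap as well.

Unless the sentence names something else, read every energy as electronic energy at ωB97M-V/def2-TZVP on geometries from B3LYP-D3(BJ)/def2-SVP in the gas phase and every barrier as measured from the reactant at its lowest located minimum. The blind forecast that the phenoxy member would have the lower barrier holds: the barrier in electronic energy above the reactant at its lowest located minimum at ωB97M-V/def2-TZVP//B3LYP-D3(BJ)/def2-SVP in the gas phase for the cyclopropyl member, 30.9 kcal/mol, is higher than that for the phenoxy member, 28.7 kcal/mol. As for the size of the gap, the blind forecast of 3.0 kcal/mol for the gap by which the phenoxy member would lie below the other, both barriers taken in electronic energy above the reactant at its lowest located minimum at ωB97M-V/def2-TZVP//B3LYP-D3(BJ)/def2-SVP in the gas phase, came out 0.8 kcal/mol too large, which counts as a hit. In the calculation, the barrier in electronic energy above the reactant at its lowest located minimum at ωB97M-V/def2-TZVP//B3LYP-D3(BJ)/def2-SVP in the gas phase of the phenoxy member lies 2.2 kcal/mol below that of the cyclopropyl member.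

Now the transition states. In the cyclopropyl member the reacting atoms form a chair ring of six atoms, and in the phenoxy member they form a chair ring of six atoms too. The swapped group stands on C3, and the bond to look at there is C3-C9. The other bond to look at is O1-C4. The bond orders are of Wiberg's kind, in the IAO basis, at B3LYP-D3(BJ)/def2-SVP. How do these two bonds stand against each other in each member? O1-C4 is further along than C3-C9 at the transition state of the cyclopropyl member, and at the transition state of the phenoxy member, O1-C4 is further along than C3-C9. Side by side, the two members are about the same in the mean share of their change in bond order that the two forming and breaking bonds have made, the share of its change in bond order that C3-C9 has made, the share of its change in bond order that O1-C4 has made and the synchronicity, all at the transition state. Along the path, the transition state is central in both members.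

Both rearrangements end at an aldehyde, `C=C[C@H](C)[C@H](C=O)C1CC1` for the cyclopropyl member and `C=C[C@@H](C)[C@@H](C=O)Oc1ccccc1` for the phenoxy member. For the whole step, the reaction energy in electronic energy between the reactant and the product, each at its lowest located minimum at ωB97M-V/def2-TZVP//B3LYP-D3(BJ)/def2-SVP in the gas phase for the cyclopropyl member, -16.7 kcal/mol, is higher than that for the phenoxy member, -17.9 kcal/mol. The geometry calculation carries barriers of its own, and the barrier in electronic energy above the reactant at its lowest located minimum at B3LYP-D3(BJ)/def2-SVP in the gas phase for the phenoxy member, 22.5 kcal/mol, is lower than that for the cyclopropyl member, 25.0 kcal/mol.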